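What can be read off the drawing before any energy is asked for? The reactant `Nc1oc[cH:3][n:4]1` is a ring of five atoms holding one oxygen and one nitrogen. An amino group sits on the ring carbon that lies between these two heteroatoms. N4 is bonded to that carbon on one side and to C3 on the other. C3 bears the hydrogen H3, and its other ring neighbour is a carbon that is bonded to the ring oxygen. In the product `Nc1[o+]c[c-:3][nH:4]1` the hydrogen stands on N4, C3 is drawn with a negative formal charge, and the oxygen is drawn with a positive one. Two bonds are involved: C3-H3 breaks and N4-H3 forms. C3 and N4 are direct neighbours, so the reacting atoms close a ring of three atoms at the transition state.

What would one expect from this alone? The forecaster reasoned that the hydrogen would have to pass through a tight bridging position across a short ring bond. It thought that the product would lie well above the reactant, so the barrier should be very large. The forecaster inferred that a step of this kind should have a late transition state. It pictured C3-H3 as largely stretched while N4-H3 would still be shortening, so C3-H3 should change ahead of N4-H3. The forecaster expected a single event with one transition state and no separate stages.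

Before any of this can be tested, two conventions have to be fixed. On energies, unless something else is named, an energy here is an electronic energy at B3LYP-D3(BJ)/def2-SVP in the gas phase, and a barrier is counted from the minimum at the reactant end of the path. On bonding, by bond order is meant the Wiberg bond order in the IAO basis.

Where does the hydrogen stand in the middle of its journey between C3 and N4? The calculation finds that at 50% of the stretch of the path in which the bonds change the electronic energy at B3LYP-D3(BJ)/def2-SVP in the gas phase is 88.1 kcal/mol above the minimum at the reactant end of the path, with N4-H3 at 1.19 Å (bond order 0.44), C3-H3 at 1.34 Å (0.43). Where on this stretch is the top of the path? According to the calculation, the transition state comes at 55% of the stretch of the path in which the bonds change. On the position of the saddle: the blind forecast that the transition state would be late does not hold: judged by how far the bond changes have come, the transition state is central.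

How high is that top? The calculation gives an 88.5 kcal/mol barrier in electronic energy above the minimum at the reactant end of the path at B3LYP-D3(BJ)/def2-SVP in the gas phase. Does a second method on the same geometry see it differently? It gives an 88.0 kcal/mol barrier in electronic energy above the minimum at the reactant end of the path at ωB97M-V/def2-TZVP//B3LYP-D3(BJ)/def2-SVP in the gas phase. On the height: the blind forecast of 72.0 kcal/mol for the barrier in electronic energy above the minimum at the reactant end of the path at B3LYP-D3(BJ)/def2-SVP in the gas phase came out 16.5 kcal/mol too low.

The next thing to look at is the product end, where the hydrogen should be asked for on N4 and the carbon left without it. The calculation finds that at 99% of the stretch of the path in which the bonds change the electronic energy at B3LYP-D3(BJ)/def2-SVP in the gas phase is 71.0 kcal/mol above the minimum at the reactant end of the path, with N4-H3 at 1.03 Å (bond order 0.83), C3-H3 at 1.77 Å (0.04).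

Two questions remain, and both concern how the two bonds share the path. Is there any pause between them? On the shape of the path: the blind forecast that the path would run in one stage holds: along the path the bonds change in one stage. Which bond moves ahead of the other? The midpoints of the two changes are what has to be known: C3-H3 is half changed at 47% of the stretch of the path in which the bonds change, and N4-H3 is half changed at 51% of that stretch. On the sequence: the blind forecast that C3-H3 would change before N4-H3 along the path stays open: the calculation does not settle it.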